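On the left of `C/C(C1CCC1)=[C:6]1/[CH2:2][C:9](=O)[O:8]1>>CC(C1CCC1)=[C:6]=[CH2:2].O=[C:9]=[O:8]`, C6 carries a double bond to a carbon outside the ring, and that carbon bears a methyl group and a cyclobutyl group. The step drawn here, read from left to right, is a loss of carbon dioxide from a 4-alkylidene beta-lactone to an allene.

What makes up the ring? It is four-membered, with C6, C2, C9 and O8 in turn. C2 is a methylene group joined to C6 and C9. C9 carries a carbonyl oxygen, and O8 links C9 to C6. C6 bears no hydrogen.

Which bonds change? Two bonds break: C2-C9 and O8-C6. C2-C6 rises to a double bond, and C9-O8 rises to a double bond.

What comes apart? One fragment is the allene `[CH2:2]=[C:6]=C(C)C1CCC1`. Its three-carbon chain runs from the methylene end C2 through C6 to the carbon bearing the methyl and cyclobutyl groups. The other fragment is `O=[C:9]=[O:8]`, in which C9 holds O8 and the former carbonyl oxygen.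

Barriers are told in electronic energy, at B3LYP-D3(BJ)/def2-SVP; the zero of every barrier is the reactant at its lowest located minimum; no structure was relaxed in a solvent model: each such model acts on the gas-phase geometries as they are.

For this step a barrier of 44.4 kcal/mol in the gas phase stands beside one of 42.5 kcal/mol in a conductor-like polarizable continuum model of toluene, and the shift is -1.9 kcal/mol.

With 60 steps of this class counted, eight of ten shifts lie from -1.9 kcal/mol to -0.2 kcal/mol, around a median of -1.1 kcal/mol; this step, itself counted, lies at the lower edge of that span.

With a further step of the class in view, take 1.1 kcal/mol off its barrier in the gas phase to estimate the one in the conductor-like model of toluene; the margin that goes with the estimate is 0.9 kcal/mol (so far does the span reach from its median); the margin takes up the spread of the shift: how near a continuum model comes to a real solvent is another matter; with 0.9 kcal/mol of margin on 1.1 kcal/mol, eight cases of ten share the sign of the shift, while its size runs from -1.9 kcal/mol to -0.2 kcal/mol.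

Carried out on this step, the rule gives 44.4 kcal/mol less 1.1 kcal/mol, that is 43.3 kcal/mol; the barrier computed in the conductor-like model of toluene is 42.5 kcal/mol, a distance of 0.8 kcal/mol, inside the margin; with nothing taken off the gap would be 1.9 kcal/mol.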